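In `C[n:7]1[n:9][n:4][c:8](-c2ccccc2OC(F)(F)F)[n:5]1>>C[N-:7][N+:5]#[C:8]c1ccccc1OC(F)(F)F.[N:9]#[N:4]` the bonds that have to be broken are C8-N4 and N7-N9, both of them bonds of the ring. The step drawn here, read from left to right, is a loss of dinitrogen from a 2,5-disubstituted tetrazole to a nitrile imine. The reactant is a five-membered ring of four nitrogen atoms and one carbon atom, closed in the sequence N7, N9, N4, C8, N5 and back to N7. Two ring atoms carry substituents. N7 carries a methyl group. C8 carries a benzene ring through a carbon-carbon bond, and that benzene ring has a trifluoromethoxy group on the carbon adjacent to the point of attachment. N9, N4 and N5 carry neither a substituent nor a hydrogen atom. Every pair of reacting atoms bonded in the products is already bonded in the ring, and no pair becomes newly bonded. Breaking C8-N4 and N7-N9 cuts the ring at two places and divides its five atoms into two fragments. The pair N9 and N4 becomes free dinitrogen, with N9-N4 drawn as a triple bond. The chain of C8, N5 and N7 stays in one piece as the other product. In that chain C8-N5 is drawn as a triple bond and N5 bears a formal positive charge. N7 keeps its methyl group and bears a formal negative charge, and C8 keeps the substituted benzene ring. The methyl group, the benzene ring and the trifluoromethoxy group pass through the step intact. The geometries come from B3LYP-D3(BJ)/def2-SVP; the barriers, electronic energies in the gas phase, count from the reactant at its lowest located minimum. The barrier of this step: 43.1 kcal/mol at B3LYP/def2-SVP; 42.9 kcal/mol at B3LYP-D3(BJ)/def2-SVP; the move, -0.2 kcal/mol. Over 171 steps of the class, computed alike, that change has a median of -0.1 kcal/mol; its middle eight tenths run from -0.6 kcal/mol to +0.2 kcal/mol: this step lies inside that span. Between B3LYP/def2-SVP and B3LYP-D3(BJ)/def2-SVP the class's median move is small, -0.1 kcal/mol: on a next step of this class computed alike it is the allowance that counts: 0.5 kcal/mol around the barrier at B3LYP/def2-SVP with the median added, as in eight of ten or more of these steps. For this step the sum is 43.0 kcal/mol and the barrier at B3LYP-D3(BJ)/def2-SVP 42.9 kcal/mol: 0.1 kcal/mol apart, within the allowance; without the median added the miss is 0.2 kcal/mol; this step is one of the 171 steps counted.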